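The reactant `O=[C:3]1[CH2:4][C@@H:5](Cl)[CH2:1]1` is a ring of four carbon atoms. Going round it, C3 is bonded to C4, C4 to C5, C5 to C1 and C1 back to C3. C3 carries the carbonyl oxygen, C5 carries the chlorine, and C4 and C1 are methylene groups, one on each side of the carbonyl carbon. Both methylene groups are also bonded to C5, the chlorine-bearing carbon.

As drawn, from left to right, this step is a [2+2] cycloreversion of a cyclobutanone to a ketene and an alkene.

The ketene is `[CH2:4]=[C:3]=O`, built from the oxygen, C3 and C4; the alkene is `[CH2:1]=[CH:5]Cl`, built from the chlorine, C5 and C1. Reading the two products back onto the ring, two bonds break, C4-C5 and C1-C3. C4-C5 joins a methylene group to the chlorine-bearing carbon, and C1-C3 joins the other methylene group to the carbonyl carbon. These two bonds are the only links between the two fragments, so both must break for the ring to come apart. The other two ring bonds stay: C3-C4 rises to a double bond in the ketene, and C5-C1 rises to a double bond in the alkene. The carbonyl oxygen stays on C3 and the chlorine stays on C5.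

What stands open can be put as questions. How high is the barrier to pulling the ring apart? Where on the path does the transition state lie? Which of the two ring bonds has come further at that point? And do C4-C5 and C1-C3 change together, or one after the other?

Following the atoms along the path takes two conventions. The bond orders are of Wiberg's kind, in the IAO basis. Unless something else is named, an energy here is an electronic energy at B3LYP-D3(BJ)/def2-SVP in the gas phase, and a barrier is counted from the minimum at the reactant end of the path.

The stretch in which the bonds change is the part of the path to follow, and the two ring bonds are the things to watch in it. In the ring, at 1% of the stretch of the path in which the bonds change the electronic energy at B3LYP-D3(BJ)/def2-SVP in the gas phase is 19.8 kcal/mol above the minimum at the reactant end of the path, with C4-C5 at 1.75 Å (bond order 0.90), C1-C3 at 1.53 Å (0.94). What to look at next is the same pair of distances and bond orders at the maximum of the energy along the path. There, at 58% of that stretch the energy is 51.4 kcal/mol, with C4-C5 at 2.58 Å (bond order 0.30), C1-C3 at 1.70 Å (0.67). At 58% of that stretch the path is not yet at its end: the energy there lies 28.7 kcal/mol above the minimum at the product end of the path. The step as a whole has a 22.7 kcal/mol reaction energy in electronic energy between the minima at the two ends of the path at B3LYP-D3(BJ)/def2-SVP in the gas phase.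

How high, then, is the barrier? The climb comes out as a barrier of 51.4 kcal/mol in electronic energy above the minimum at the reactant end of the path at B3LYP-D3(BJ)/def2-SVP in the gas phase. Beside it stands a barrier of 57.8 kcal/mol in electronic energy above the minimum at the reactant end of the path at ωB97M-V/def2-TZVP//B3LYP-D3(BJ)/def2-SVP in the gas phase.

Where does the transition state lie? The transition state lies at 58% of the stretch of the path in which the bonds change, and judged by how far the bond changes have come, the transition state is central. And which ring bond has come further at that point? C4-C5 is further along than C1-C3 at the transition state. The remaining question concerns the sequence of the two bonds. Along the path C4-C5 changes before C1-C3, and along the path the bonds change in one stage. At what points of the stretch does each bond reach its midpoint? C4-C5 is half changed at 45% of the stretch of the path in which the bonds change, and C1-C3 is half changed at 67% of that stretch.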